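Beside the reacting atoms of `C[C:8](=[S:6])[O:4][c:7]1ccccc1-c1ccccc1F>>C[C:8]([S:6][c:7]1ccccc1-c1ccccc1F)=[O:4]` stand a methyl group, on C8, and a fluorophenyl ring, on the ring carbon next to C7. As drawn, from left to right, this step is a 1,3 shift of an aryl group from oxygen to sulfur in O-aryl thiono compounds. The left side is a thionoester of acetic acid: C8 has a double bond to S6 and a single bond to O4, and O4 joins C8 to C7, a carbon of a benzene ring. The right side is a thioester of acetic acid, an isomer of the reactant: C8 has a double bond to O4 and a single bond to S6, and S6 joins C8 to C7. The aryl unit is a biphenyl, two six-membered rings joined by one carbon-carbon single bond. Of the two ring neighbours of C7, one bears hydrogen and the other bears the fluorophenyl ring. The fluorine stands on the carbon of that ring next to the bond between the two rings. Both molecules are neutral as drawn. The new bond on the product side is C7-S6, and the bond that is gone is C7-O4. O4-C8 rises to a double bond, and C8-S6 drops to a single bond. Reaction energies are differences between the reactant and the product, each at its lowest located minimum; the geometries come from B3LYP-D3(BJ)/def2-SVP and stay the same at both levels; the comparison is of electronic energies in the gas phase. This step's reaction energy is -10.3 kcal/mol at B3LYP-D3(BJ)/def2-SVP and -12.8 kcal/mol at B3LYP-D3(BJ)/def2-TZVP; the shift is -2.5 kcal/mol. Within the class, over 253 counted steps, shifts run from -2.9 kcal/mol to -2.2 kcal/mol in eight cases of ten, with a median of -2.4 kcal/mol; this step is among those counted and lies inside that span. With a further step of this class in hand, take 2.4 kcal/mol off the value at B3LYP-D3(BJ)/def2-SVP, and the result estimates that step's reaction energy at B3LYP-D3(BJ)/def2-TZVP, usually to within 0.5 kcal/mol, as far as that span reaches from the median; such a margin covers the move from one level to the other and says nothing of the error left at the second. For this step the rule yields -10.3 kcal/mol less 2.4 kcal/mol, that is -12.7 kcal/mol; at B3LYP-D3(BJ)/def2-TZVP the calculation gives -12.8 kcal/mol; the difference, 0.1 kcal/mol, is inside the margin; without the median shift the two values lie 2.5 kcal/mol apart.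

How often such an estimate holds was counted on some computed cases of the class; for further cases it may hold less often.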